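The question is how high the barrier of this step stands, and what margin belongs on a further step of its class: `C/[C:1]([CH-:6][N+:8]#[C:3]c1ccccc1)=[N:4]\C1CC1>>C[c:1]1[cH:6][n:8][c:3](-c2ccccc2)[n:4]1C1CC1`. The step drawn here, read from left to right, is a ring closure of a C-imidoyl nitrile ylide to an imidazole.

C3 carries a phenyl group and a triple bond to N8. N4 carries a cyclopropyl group and a double bond to C1. C1 also bears a methyl group and is joined by a single bond to C6, a carbon with one hydrogen and a formal negative charge. N8, with its formal positive charge, links C6 to C3. The five atoms C3, N8, C6, C1 and N4 form an open chain, and C3 and N4 are its two ends. The two formal charges sit on the neighbouring atoms C6 and N8, and the molecule as a whole is neutral.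

C3-N4 forms between the carbon that bears the phenyl group and the nitrogen that bears the cyclopropyl group. C1-N4 drops to a single bond. C6-C1 rises to a double bond. C3-N8, triple in the reactant, is a ring bond in the product. The new ring is five-membered and holds both nitrogens: C3 now stands between N4 and N8 with its phenyl group, N4 is bonded to three carbons, C3, C1 and that of the cyclopropyl group, N8 has two ring bonds, and both formal charges are gone.

In this class one molecule passes through the saddle point; its barriers here are measured from the reactant at its lowest located minimum, at B3LYP-D3(BJ)/def2-SVP, on that level's own geometries and harmonic frequencies, the gas ideal at 1 atm, 298.15 K. To reach a free energy of activation the electronic barrier is corrected for zero-point energy, for thermal enthalpy and, through minus the temperature times its change, for entropy. This step's barrier goes from 1.9 kcal/mol in electronic energy to 2.7 kcal/mol in free energy: by +0.8 kcal/mol. One molecule keeps its translation and nearly all its rotation: the entropy term alone comes to +1.5 kcal/mol. Four in five corrections among 77 counted steps of this class fall between +0.1 kcal/mol and +1.2 kcal/mol; the median is +0.6 kcal/mol; the step told here lies inside that range. A margin of 0.6 kcal/mol around the electronic barrier plus 0.6 kcal/mol took in at least four in five of these steps: keep it for a further step. Tried on this step: 1.9 kcal/mol and 0.6 kcal/mol add up to 2.5 kcal/mol; the calculation gives 2.7 kcal/mol: 0.2 kcal/mol off, inside the margin.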